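The ring of atoms in which the bonds change can be read from the reaction as drawn: `Cl/[CH:9]=[CH:6]/[CH:3]=[CH2:8].O=C1C=CC(=O)[CH:2]=[C:7]1Cl>>O=C1C=CC(=O)[C@H:2]2[CH2:8][CH:3]=[CH:6][C@H:9](Cl)[C@@:7]12Cl`. The step drawn here, read from left to right, is a Diels-Alder reaction. Two molecules stand on the left. One is a chlorobutadiene, an open chain of four carbons in the sequence C9, C6, C3, C8, with double bonds at C9-C6 and C3-C8. Its end C9 carries a chlorine and a hydrogen, and its other end C8 is a methylene end. The second molecule is a chlorobenzoquinone, a six-membered ring with two carbonyl groups, and its reacting double bond is C2-C7. C7 carries a chlorine, C2 carries a hydrogen, and each of the two stands next to a carbonyl carbon. One fused bicyclic molecule stands on the right. The new bonds are C8-C2 and C9-C7, and no bond breaks. They close a new six-membered ring of C2, C8, C3, C6, C9 and C7, which shares C2-C7 with the quinone ring. C9-C6 drops to a single bond, C3-C8 drops to a single bond, and C2-C7 drops to a single bond. C3-C6 rises to a double bond. The chlorines now stand on the neighbouring ring carbons C7 and C9, and C2, C7 and C9 are stereocentres as drawn. The transition state of the step has the exo shape. Throughout this class two molecules become one; both reaction energies are taken between the separate, relaxed molecules of the two sides, the reactant side's energy being taken off the product side's; the level is B3LYP-D3(BJ)/def2-SVP in the gas phase, for geometries and harmonic frequencies too; each species counts as an ideal gas at 1 atm, 298.15 K. For this step the calculation gives a reaction energy of -42.0 kcal/mol in electronic energy and of -22.7 kcal/mol in free energy: its correction is +19.3 kcal/mol. The entropy term alone comes to +15.8 kcal/mol: the product is one molecule where two moved and turned freely, and that motion is now vibration; the rest of the correction, +3.5 kcal/mol, is zero-point energy and thermal enthalpy. Over 22,021 computed steps of every class in which two molecules become one (up to 28 non-hydrogen atoms), the corrections have their median at +18.1 kcal/mol; +16.1 kcal/mol to +19.7 kcal/mol holds four in five; for a similar step of a class not counted here: add 18.1 kcal/mol to its electronic reaction energy; margin 2.0 kcal/mol. That margin comes from the classes counted, most of them cycloadditions, and does not hold for every class: many steps that join two molecules add only about 15 kcal/mol. Narrowed to this class (4,078 counted steps) the median correction is +18.9 kcal/mol and four in five fall between +17.3 kcal/mol and +19.7 kcal/mol; this step's own correction lies inside that range. The finer rule puts the reaction energy in free energy of a further step of the class at its electronic reaction energy plus 18.9 kcal/mol, margin 1.6 kcal/mol (how far that range reaches from its median); what the margin covers is the correction's spread, not the error of a reaction energy. Here the rule by the count of molecules yields -23.9 kcal/mol and the calculation -22.7 kcal/mol: a gap of 1.2 kcal/mol, inside that rule's margin of 2.0 kcal/mol. The class's rule yields -42.0 kcal/mol plus 18.9 kcal/mol, that is -23.1 kcal/mol, and leaves 0.4 kcal/mol to the computed -22.7 kcal/mol: inside the class's margin of 1.6 kcal/mol; here the class's rule comes nearer.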